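`C[C@H:2]1[CH:5]=[C:7](c2cc(F)cc(F)c2)[CH2:8][C:9](=O)[O:6]1>>C/[CH:2]=[CH:5]\[C:7](c1cc(F)cc(F)c1)=[CH2:8].O=[C:9]=[O:6]`

`C[C@@H:2]1[CH:5]=[C:7](C(F)(F)F)[CH2:8][C:9](=O)[O:6]1>>C/[CH:2]=[CH:5]\[C:7](C(F)(F)F)=[CH2:8].O=[C:9]=[O:6]`

Read from left to right, both reactions drawn here are of one class: each is a retro-hetero-Diels-Alder loss of carbon dioxide from a 3,6-dihydro-2-pyranone to a diene.

The 3,5-difluorophenyl member and the trifluoromethyl member start from the same ring of six atoms, and the same atoms react in each. Going round that ring, the atoms are C2, C5, C7, C8, C9 and O6, with O6 closing back onto C2. C2 carries a methyl group and one hydrogen. C5 and C7 share the ring double bond. C8 is a methylene carbon. C9 is the carbonyl carbon of a cyclic ester, and O6 is the ring oxygen of that ester.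

In each reaction two bonds break, C8-C9 and C2-O6, and no new bond forms between atoms that were apart. C8-C7 rises to a double bond, C5-C2 rises to a double bond, C9-O6 rises to a double bond, and C7-C5 drops to a single bond.

The one group that is changed stands on C7: a 3,5-difluorophenyl ring in the 3,5-difluorophenyl member, a trifluoromethyl group in the trifluoromethyl member. C7 keeps its three neighbours. It stands next to C8, which gives up its bond to C9, and C5 lies between it and C2, which gives up its bond to O6.

C9 leaves with O6 and its carbonyl oxygen as carbon dioxide. The other product is an open-chain diene, with C2 and C5 sharing one double bond and C7 and C8 the other. It carries the methyl group on C2, the changed group on C7 and a methylene end at C8.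

Both levels use one set of geometries, optimised at B3LYP-D3(BJ)/def2-SVP; a gap is called only where it is larger than 1.0 kcal/mol; for either member a barrier is the height above the reactant at its lowest located minimum; every barrier below is an electronic energy in the gas phase.

The barriers at B3LYP-D3(BJ)/def2-SVP are 43.0 kcal/mol for the 3,5-difluorophenyl member and 45.9 kcal/mol for the trifluoromethyl member; the gap is 2.9 kcal/mol, and the lower barrier is the 3,5-difluorophenyl member's.

At ωB97M-V/def2-TZVP the calculation gives 49.5 kcal/mol for the 3,5-difluorophenyl member and 52.7 kcal/mol for the trifluoromethyl member; between the two lies a gap of 3.2 kcal/mol, the 3,5-difluorophenyl member being the lower.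

Between B3LYP-D3(BJ)/def2-SVP and ωB97M-V/def2-TZVP the two barriers move by +6.5 kcal/mol (the 3,5-difluorophenyl member) and +6.8 kcal/mol (the trifluoromethyl member); the trifluoromethyl member's barrier less the 3,5-difluorophenyl member's makes a gap of +2.9 kcal/mol before the change and of +3.2 kcal/mol after, a move of 0.3 kcal/mol.

Across 387 counted pairs of 306 reactions in this class, a single barrier moves by a median of 5.7 kcal/mol, the gap of a pair by a median of 0.6 kcal/mol, signs left aside; eight of ten gaps stay within 1.3 kcal/mol; of the 267 pairs whose gap is called at B3LYP-D3(BJ)/def2-SVP, the order at ωB97M-V/def2-TZVP is the same in 226, the reverse in none and too close to call in 41; this pair is among those counted.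

Where a further pair of the class comes in, carry the gap over from B3LYP-D3(BJ)/def2-SVP to ωB97M-V/def2-TZVP unchanged and allow 1.3 kcal/mol, which covers eight cases of ten; against a gap's 0.6 kcal/mol, a barrier's own median move is 5.7 kcal/mol: twice as much or more; what is counted is what the change of level does to a pair's gap, not the error of either level.

This pair's own move of the gap, 0.3 kcal/mol, lies within the 1.3 kcal/mol that covers eight cases of ten; and the order stands: the lower barrier is the 3,5-difluorophenyl member's at B3LYP-D3(BJ)/def2-SVP and at ωB97M-V/def2-TZVP.

How often such an estimate holds was counted on some computed cases of the class; for further cases it may hold less often.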